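On and next to the reacting atoms sit a ketone carbonyl and a nitro-bearing alkene: `O=[N+]([O-])[C:8]1=[CH:9][C@H:4]2CC[C@@H:1]1[C:5]2=[O:6]>>[O+:6]#[C-:5].O=[N+]([O-])[C:8]1=[CH:1]CC[CH:4]=[CH:9]1`. The step drawn here, read from left to right, is a cheletropic loss of carbon monoxide from a cyclic ketone to a diene.

The reactant is a bicyclic ketone with C1 and C4 as its bridgeheads, each carrying one hydrogen, and three bridges between them. The one-atom bridge is the carbonyl carbon C5, double-bonded to O6. One two-atom bridge is a pair of methylene groups, and the other is the alkene of C8 and C9. The nitro group stands on C8, which is joined to C1, while C9 carries one hydrogen and is joined to C4. The two bridgeheads therefore differ as drawn. C4-C5 breaks and C1-C5 breaks, and C5 and O6 leave as `[C-:5]#[O+:6]`, with C5-O6 drawn as a triple bond, positive on oxygen and negative on carbon. C4-C9 rises to a double bond, C8-C1 rises to a double bond, and C9-C8 drops to a single bond. The product, `O=[N+]([O-])[C:8]1=[CH:1]CC[CH:4]=[CH:9]1`, is a cyclohexadiene with the nitro group on C8, an inner carbon of the diene.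

Every barrier is taken from the reactant at its lowest located minimum; no structure was relaxed in a solvent model: each such model acts on the gas-phase geometries as they are; barriers are told in electronic energy, at B3LYP-D3(BJ)/def2-SVP. This step's barrier stands at 30.1 kcal/mol in the gas phase and at 31.0 kcal/mol in a conductor-like polarizable continuum model of toluene, and the shift is +0.9 kcal/mol. With 453 steps of this class counted, this change of medium moves the barrier by +1.1 kcal/mol in the median; +0.6 kcal/mol to +1.4 kcal/mol covers eight of ten steps; this step, itself counted, lies within that span. For a further step that belongs to this class, its barrier in the gas phase plus 1.1 kcal/mol stands for the one in the conductor-like model of toluene, the margin being 0.5 kcal/mol, the span's greatest distance from the median; the margin takes up the spread of the shift: how near a continuum model comes to a real solvent is another matter. For the step at hand, 30.1 kcal/mol plus 1.1 kcal/mol gives 31.2 kcal/mol; computed in the conductor-like model of toluene, the barrier is 31.0 kcal/mol, a distance of 0.2 kcal/mol, inside the margin; with nothing added the gap would be 0.9 kcal/mol.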